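Student: Which bonds have to be made and broken in `O=C[C:9]1=[C:4](c2ccccc2)[O:5][C:3](=[O:1])[C:7]1=[O:6]>>O=C[C:9]([C:4](c1ccccc1)=[O:5])=[C:7]=[O:6].[C-:3]#[O+:1]`?

Tutor: The two bonds to name are O5-C3 and C3-C7, and both break. The step drawn here, read from left to right, is a loss of carbon monoxide from a furan-2,3-dione to an alpha-oxoketene.

Let us read the reactant, `O=C[C:9]1=[C:4](c2ccccc2)[O:5][C:3](=[O:1])[C:7]1=[O:6]`, atom by atom. It holds a five-membered ring of C9, C4, O5, C3 and C7, and O5 is the one ring oxygen. C3 is bonded to O5 and C7 and carries the carbonyl oxygen O1. C7 is bonded to C3 and C9 and carries the carbonyl oxygen O6. C9 and C4 share the double bond of the ring; C9 bears a formyl group and C4 bears a phenyl group.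

No pair of atoms that stands apart in the reactant is bonded in the products. The small product, `[C-:3]#[O+:1]`, consists of C3 and O1. C3-O1 is drawn double in the reactant and triple in this product, with a formal negative charge on C3 and a formal positive charge on O1.

The other product, `[O:6]=[C:7]=[C:9](C=O)[C:4](=[O:5])c1ccccc1`, is an open chain. O5-C4 rises to a double bond, and C4 is then a ketone carbon that bears the phenyl group. C9-C4 drops to a single bond. C7-C9 rises to a double bond, and C9, C7 and O6 make up the ketene unit, with C7 bonded to two neighbours only, C9 and O6. C9 in this product is bonded to three carbons: the formyl carbon, C4 and C7.

The structures are the gas-phase ones throughout, and a solvent model is laid on them in single-point calculations; all barriers rest on electronic energies from B3LYP-D3(BJ)/def2-SVP; a barrier is counted from the reactant at its lowest located minimum. For this step the calculation gives a barrier of 34.1 kcal/mol in a conductor-like polarizable continuum model of acetonitrile and of 35.4 kcal/mol in the SMD (solvation model based on density) continuum model of acetonitrile: the change of model shifts the barrier by +1.3 kcal/mol. Across the 368 steps counted in this class, this change of model moves the barrier by +1.2 kcal/mol in the median; +0.9 kcal/mol to +1.5 kcal/mol covers eight of ten steps; this step, itself counted, lies within that span. If a further step of this class is in question, add 1.2 kcal/mol to the value in the conductor-like model of acetonitrile, and the result estimates that step's barrier in the SMD model of acetonitrile; the margin on that is 0.3 kcal/mol (so far does the span reach from its median); the margin speaks of the shift alone and leaves open whether either model is right. Carried out on this step, the rule gives 34.1 kcal/mol plus 1.2 kcal/mol, that is 35.3 kcal/mol; the calculation in the SMD model of acetonitrile gives 35.4 kcal/mol; the gap, 0.1 kcal/mol, lies inside the margin; with nothing added the gap would be 1.3 kcal/mol.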